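`CO/[CH:6]=[CH:9]/[CH:2]=[CH2:3].C=CC(=O)[CH:8]=[CH2:7]`

Each diene is a chain of four carbons running C3, C2, C9, C6, and the group under study sits on its end carbon C6. In `[CH2:3]=[CH:2]/[CH:9]=[CH:6]/OC` that group is methoxy, joined through oxygen; in `[CH2:3]=[CH:2]/[CH:9]=[CH:6]/SC` it is methylthio, joined through sulfur. The partner in both reactions is `C=CC(=O)[CH:8]=[CH2:7]`, where C8 stands next to the carbonyl carbon and C7 is the methylene end of the same vinyl group. Two bonds form, C3-C8 and C6-C7, and the reacting atoms make a ring of six atoms on the endo path, with the carbonyl group s-cis to the reacting C7-C8 double bond. The changed group sits directly on an atom that gains a bond.

What should swapping oxygen for sulfur do to the barrier? The forecaster reasoned that the methoxy group would conjugate strongly with the diene and lower the reactant. That conjugation would then add to the barrier. The forecaster thought that the sulfur lone pair would sit higher in energy and raise the diene's frontier level. The forecaster reasoned that sulfur would give no equivalent ground-state stabilization. The more polarizable sulfur atom should also help at the transition state. The forecaster expected the methylthio member to have the lower barrier, and it guessed a size for the gap between the two.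

Unless something else is named, an energy here is an electronic energy at ωB97M-V/def2-TZVP on geometries from B3LYP-D3(BJ)/def2-SVP in the gas phase, and a barrier is counted from the separated molecules. On the order of the two barriers, the blind forecast that the methylthio member would have the lower barrier holds: the barrier in electronic energy above the separated molecules at ωB97M-V/def2-TZVP//B3LYP-D3(BJ)/def2-SVP in the gas phase for the methoxy member, 16.5 kcal/mol, is higher than that for the methylthio member, 14.8 kcal/mol. The blind forecast of 1.5 kcal/mol for the gap by which the methylthio member would lie below the other, both barriers taken in electronic energy above the separated molecules at ωB97M-V/def2-TZVP//B3LYP-D3(BJ)/def2-SVP in the gas phase, came out 0.2 kcal/mol too small, which counts as a hit.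

How large is the effect of the one change? With the group on C6 exchanged, the barrier in electronic energy above the separated molecules at ωB97M-V/def2-TZVP//B3LYP-D3(BJ)/def2-SVP in the gas phase of the methylthio member lies 1.7 kcal/mol below that of the methoxy member.

Now to the two transition states. Bond orders are Wiberg bond orders in the IAO basis and charges are IAO charges, at B3LYP-D3(BJ)/def2-SVP. The transition state is early in both members.

Now the new bonds: C6-C7 is the one beside the changed group, and C3-C8 closes at the other end of the diene. The two members are about the same in the share of its change in bond order that C3-C8 has made, the share of its change in bond order that C6-C7 has made, the charge on C3 and the charge on C8, all at the transition state.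

What about C6 itself, the atom that carries the group? The charge on C6 at the transition state of the methylthio member, -0.21 e, is more negative than that at the transition state of the methoxy member, 0.10 e. C7, the atom across the new bond, carries a charge of -0.27 e on C7 at the transition state of the methoxy member, beside a charge of -0.25 e on C7 at the transition state of the methylthio member.

Where does the step end? The products are `C=CC(=O)[C@H:8]1[CH2:3][CH:2]=[CH:9][C@@H:6](OC)[CH2:7]1` and `C=CC(=O)[C@H:8]1[CH2:3][CH:2]=[CH:9][C@@H:6](SC)[CH2:7]1`, each a six-membered ring in which C2-C9 is the double bond. The reaction energy in electronic energy between the separate, relaxed molecules of the two sides at ωB97M-V/def2-TZVP//B3LYP-D3(BJ)/def2-SVP in the gas phase for the methoxy member, -41.6 kcal/mol, is higher than that for the methylthio member, -45.9 kcal/mol.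

Set beside that gap between the barriers, the barrier in electronic energy above the separated molecules at B3LYP-D3(BJ)/def2-SVP in the gas phase for the methylthio member, 8.5 kcal/mol, is lower than that for the methoxy member, 10.5 kcal/mol.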